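Notes to self, drawing first: `c1([nH]c2c(n1)c(Cl)n[c:4](c2)[Cl:8])NC(=O)NNc1cc(c2c(C)nn(C)c2n1)C(C)C.C1CC[NH:1]C1>>Clc1n[c:4](cc2[nH]c(nc21)NC(=O)NNc1cc(C(C)C)c2c(C)nn(c2n1)C)[NH+:1]1CCCC1.[Cl-:8]`. C4 is a ring carbon carrying Cl8. One neighbour of C4 is a ring nitrogen, and the other is a ring carbon bearing hydrogen. Across that ring nitrogen sits another ring carbon with the second chlorine, and this chlorine remains in the product. N1 is the ring nitrogen of the pyrrolidine, with one hydrogen on it and two methylene neighbours. The rest of the substrate, the chain through the carbonyl group and the other fused ring system with its isopropyl group, is the same on both sides. In the products C4-N1 forms and C4-Cl8 breaks; N1 keeps its hydrogen and carries a positive formal charge, and the chlorine appears as chloride.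

The step is an attack by a neutral amine on a heteroaryl carbon that carries chlorine.

How high is the barrier of this step? In which kind of energy is that number meant? And from which zero is it counted?

Convention for all that comes: counting starts at the separate molecules, in gas-phase electronic energy, save where noted. Geometries and energies come from a neural network potential, OrbMol v2. The bare number comes first: this step has a 22.8 kcal/mol barrier in electronic energy above the isolated molecules. The barrier rests on one initial conformer.

Next, the kind of energy. Low modes after Grimme, for my own memory: each vibration's entropy lies between that of a harmonic oscillator and that of a free rotor, the softer the vibration the closer to the rotor, while zero-point energy and enthalpy stay harmonic. In free energy the step has a 37.0 kcal/mol barrier in free energy (298 K and 1 atm, low modes treated after Grimme) above the separate molecules. Free energy in place of electronic energy raises the barrier measured from the separated molecules by 14.2 kcal/mol.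

Now the zero. The substrate and the pyrrolidine can also be taken as one bound pair. For that pair this step has a 32.4 kcal/mol barrier in electronic energy above the complex of the two partners. Counting from the two partners' complex instead of the isolated molecules puts 9.6 kcal/mol on the electronic barrier. In free energy the same pair gives a 32.7 kcal/mol barrier in free energy above the two partners' complex.

And where does the step go? It shows a reaction energy of -15.1 kcal/mol in electronic energy from start to end of the path, where the products remain together as an ion pair (a count that starts at the reactant complex). The potential was fitted to ωB97M-V in def2-TZVPD. One shift fitted to DFT on like steps lowered the energy of the saddle point by three tenths of a kcal/mol.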